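Which bonds change when `C=[C:9]1C[CH:5]=[CH:6][N:7]1O>>C=[C:9]1C[CH:5]1/[CH:6]=[N:7]/O` runs?

C9-C5 has to be made and N7-C9 has to be broken. In this step, as in every member of its class, a carbon-carbon bond forms, a carbon-nitrogen bond breaks, a carbon-nitrogen single bond becomes a double bond and a carbon-carbon double bond becomes a single bond; the members are steps that start from one molecule, all from two public data sets and recomputed here. Membership goes by the changing bonds and by which of them share an atom, not by what else the molecule bears; the largest member has 10 non-hydrogen atoms.

The reactant is a ring of five atoms: C9, an unlabelled methylene carbon, C5, C6 and N7. C5 and C6 share the ring's carbon-carbon double bond, and each of them bears one hydrogen. C9 stands between N7 and the ring methylene carbon and carries an exocyclic methylene group through a carbon-carbon double bond. N7 stands between C9 and C6 and bears a hydroxyl group. The new bond C9-C5 joins two ring atoms that both neighbour the methylene carbon, and the break at N7-C9 opens the five-membered ring at nitrogen. N7-C6 rises to a double bond and C6-C5 drops to a single bond. At the saddle point the reacting atoms C9, C5, C6 and N7 form a ring of four atoms. New in the product is a ring of three atoms, made up of C9, C5 and the methylene carbon, with C5 carrying an open chain: C6 bears one hydrogen and is double-bonded to N7, and N7 bears the hydroxyl group.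

In this class one molecule passes through the saddle point; level, geometries and harmonic frequencies: B3LYP-D3(BJ)/def2-SVP, gas phase; both barriers count from the minimum at the reactant end of the path. A barrier with zero-point energy is the electronic barrier plus the change in the energy that vibrations retain at absolute zero. This step's barrier is 73.7 kcal/mol in electronic energy and 70.6 kcal/mol with zero-point energy: a correction of -3.1 kcal/mol. Over 194 counted steps of the class: a median correction of -2.3 kcal/mol, -3.1 kcal/mol to -1.6 kcal/mol for four in five; this step's correction lies at the lower end of that range. On a further step of the class take 2.3 kcal/mol off the electronic barrier and keep a margin of 0.8 kcal/mol: that held in at least four of five counted steps. Checked on this step itself: 71.4 kcal/mol from the rule, 70.6 kcal/mol from the calculation, a distance of 0.8 kcal/mol, inside the margin.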